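One bond forms and two break in `O[C@@]([C@H](c1ccc(c(F)c1Cl)OC)N(c1c2ccc(nc2ccc1)C)[C:5](=[O:9])[O:4][C:7](C)(C)[CH3:8])(CC#N)C(F)(F)F>>c1c(c(Cl)c(c(OC)c1)F)[C@@H]([C@@](O)(C(F)(F)F)CC#N)N([C:5]([OH:9])=[O:4])c1cccc2c1ccc(n2)C.[CH2:8]=[C:7](C)C`: O9-H8 is the new bond, and O4-C7 and C8-H8 are lost. The drawing shows a loss of isobutene from a tert-butyl carbamate.

Now for what stands around those atoms. C5 is the carbonyl carbon of the carbamate, with O9 as its double-bonded oxygen and O4 as its single-bonded oxygen. Its third neighbour is the nitrogen, which also carries the quinoline ring and a benzylic carbon. That benzylic carbon holds an aromatic ring with methoxy, chloro and fluoro groups, and its other neighbour bears the hydroxyl, cyanomethyl and trifluoromethyl groups. None of these groups is drawn with a bond that changes.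

C7 is the central carbon of the tert-butyl group, bonded to O4 and three methyl carbons, and C8 is one of those methyl carbons. H8 is bonded to C8 in the reactant and to O9 in the product. The drawn product also shows a shift of bonds: C5-O9 turns into a single bond, C5-O4 becomes double, and C7-C8 rises to a double bond in the isobutene.

How long are the three changing bonds at the transition state, and does H8 stand nearer to C8 or to O9? In the reactant the computation returns O4-C7 at 1.47 Å at the path's reactant end and a C8-H8 distance of 1.09 Å at the path's start. The transition state shows lengths of 1.42 Å for O9-H8 and 2.21 Å for O4-C7 and 1.24 Å for C8-H8. In the product the new bond has an O9-H8 distance of 0.98 Å at the product end of the path.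

What do the bond orders say about the same picture? Here the Wiberg bond orders were taken from GFN2-xTB. Around the migrating hydrogen, the saddle point has a C8-H8 bond order of 0.56 at the transition state and an O9-H8 bond order of 0.26. The bond to the tert-butyl carbon shows an O4-C7 bond order of 0.18. Around C5, the structure has a C5-O9 bond order of 1.37 and a C5-O4 bond order of 1.42. On the isobutene side there is a C7-C8 bond order of 1.36.

How high is the barrier, and where does the step finish? Both geometries and energies come from OrbMol v2 (a neural network potential). The potential mimics ωB97M-V in def2-TZVPD. Electronic energies were corrected by a small network trained on similar steps at the potential's target DFT level. For the energies, the zero is the starting minimum, in gas-phase electronic energy. The computation returns a 39.0 kcal/mol barrier for this step. For the step as a whole, it arrives at an energy of reaction of 9.5 kcal/mol from one end of the path to the other, the products lying together as one complex. The barrier belongs to a single initial conformer. Electronic energies contain no zero-point energy, and a hydrogen moves in this step.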